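`COC(=O)[C@@H]1[C@@H](OC)[C@H:7]2[N:5]=[N:9][C@:2]1(C)[N:3]=[N:4]2`

Let us take this slowly, starting at the board. C2 carries a methyl group, and the ring carbon next to it carries the ester group. C7 carries one hydrogen, and the ring carbon next to it carries the methoxy group. C2 is bonded to N3 and N9, while C7 is bonded to N4 and N5, so two nitrogen pairs span the same two carbons, and the ester-bearing and methoxy-bearing carbons form the third link. We write the step out as drawn: `COC(=O)[C@@H]1[C@@H](OC)[C@H:7]2[N:5]=[N:9][C@:2]1(C)[N:3]=[N:4]2>>COC(=O)[C@@H]1[C@@H](OC)[CH:7]=[N:5][N:9]=[C:2]1C.[N:4]#[N:3]`.

The step drawn here, read from left to right, is a retro-Diels-Alder loss of dinitrogen from the bicyclic adduct of an azine and an alkene.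

Two bonds break here, C2-N3 and N4-C7, and N3 and N4 leave as dinitrogen. In the drawn six-membered ring that stays, C2-N9 and C7-N5 rise to double bonds, and N5-N9 drops to a single bond.

The forecaster judged that the N3-N4 unit was already partway to a triple bond and that the remaining ring would gain conjugation. It expected a low barrier. The forecaster reasoned that the methyl group on C2 should support partial radical or cationic character there better than the hydrogen-bearing C7 could. It expected C2-N3 to lengthen first, and it expected N4-C7 to follow in one continuous motion. It concluded that a low barrier and a large release of energy should put the transition state early, close to the reactant. It pictured one transition state with no intermediate, and it expected the path to run in one stage.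

Now we go to the calculation, where unless something else is named, an energy here is an electronic energy at B3LYP-D3(BJ)/def2-SVP in the gas phase, and a barrier is counted from the minimum at the reactant end of the path. For the bonds we are about to follow, the bond orders are of Wiberg's kind, in the IAO basis.

We put our finger on C2-N3 and N4-C7. 5% into the stretch of the path in which the bonds change, the electronic energy at B3LYP-D3(BJ)/def2-SVP in the gas phase stands at 2.7 kcal/mol above the minimum at the reactant end of the path; C2-N3 is 1.59 Å long (bond order 0.86), N4-C7 is 1.54 Å long (0.90).

Where does the transition state lie? The transition state lies at 29% of the stretch of the path in which the bonds change.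

How high does it stand? The calculation gives a 12.3 kcal/mol barrier in electronic energy above the minimum at the reactant end of the path at ωB97M-V/def2-TZVP//B3LYP-D3(BJ)/def2-SVP in the gas phase. Beside it we write a 9.4 kcal/mol barrier in electronic energy above the minimum at the reactant end of the path at B3LYP-D3(BJ)/def2-SVP in the gas phase. The blind forecast of 18.0 kcal/mol for the barrier in electronic energy above the minimum at the reactant end of the path at B3LYP-D3(BJ)/def2-SVP in the gas phase came out 8.6 kcal/mol too high.

For the position of the transition state, the blind forecast that the transition state would be early does not hold: the two breaking bonds have made 42% of their change in bond order at the transition state, on average: by that measure (under 40% early, over 60% late) it is central; where it lies on the way, in per cent of the stretch, is another measure.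

Do C2-N3 and N4-C7 change together or one after the other? At the transition state, C2-N3 and N4-C7 are about equally far along. The blind forecast that C2-N3 would change before N4-C7 along the path stays open: the calculation does not settle it.

Turning to the shape of the path, the forecast that the path would run in one stage holds: the path runs in one stage.

We look once again at C2 and C7 and at the nitrogens leaving them. 74% into the stretch of the path in which the bonds change, the electronic energy at B3LYP-D3(BJ)/def2-SVP in the gas phase stands at 9.9 kcal/mol below the minimum at the reactant end of the path; C2-N3 is 2.27 Å long (bond order 0.10), N4-C7 is 2.23 Å long (0.12). At 74% of that stretch the path is not yet at its end: the energy there lies 26.7 kcal/mol above the minimum at the product end of the path. The step has a -36.6 kcal/mol reaction energy in electronic energy between the minima at the two ends of the path at B3LYP-D3(BJ)/def2-SVP in the gas phase.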